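Before any number, what do the drawn structures alone show? One partner is `C[N-:6][N+:4]#[C:9]c1ccc(F)cc1`. Its carbon C9 carries a para-fluorophenyl ring and is drawn with a triple bond to N4. N4 bears the formal positive charge, and its neighbour N6 bears the formal negative charge and a methyl group. The other partner is `C1[CH:8]=[CH:1]1`, a ring of three carbons in which C8 and C1 share the double bond and the remaining member is a methylene group. The product is `C[N:6]1[N:4]=[C:9](c2ccc(F)cc2)[C@H:8]2C[C@@H:1]12`.

Which bonds have to change to get there? C9-C8 forms and N6-C1 forms. C9-N4 is drawn as a triple bond in the reactant and as a double bond in the product. C8-C1 drops to a single bond. The three-membered ring stays intact and ends up fused to the new ring through C8 and C1. The reacting atoms C9, N4, N6, C1 and C8 form a ring of five atoms at the transition state.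

That leaves open what the drawings cannot tell. Is there one stage or are there several? Where on the path is the transition state? How high is it? How far has each of the two new bonds come there?

A sceptic needs conventions before accepting any value. For the energies, barriers are counted from the complex of the two partners; unless something else is named they are given in electronic energy, in the gas phase, at B3LYP-D3(BJ)/def2-SVP. For the bonding, the bond orders are of Wiberg's kind, in the IAO basis.

Now the shape of the path: the path has a single stage. As for the place of the top, the transition state lies at 20% of the stretch of the path in which the bonds change. What does the calculation say about the character of that point? Judged by how far the bond changes have come, the transition state is early. And the two new bonds there? At the transition state, C9-C8 and N6-C1 are about equally far along.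

How high is the top? The computed path has a barrier of 3.1 kcal/mol in electronic energy above the complex of the two partners at B3LYP-D3(BJ)/def2-SVP in the gas phase. A single-point energy on the same geometry yields a barrier of 5.1 kcal/mol in electronic energy above the complex of the two partners at ωB97M-V/def2-TZVP//B3LYP-D3(BJ)/def2-SVP in the gas phase.

Then the path itself, towards the product end. What is worth looking at just beyond the top is the distance across each of the two gaps and the bond order that goes with it: at 25% of the stretch of the path in which the bonds change the electronic energy at B3LYP-D3(BJ)/def2-SVP in the gas phase is 3.0 kcal/mol above the complex of the two partners, with C9-C8 at 2.41 Å (bond order 0.23), N6-C1 at 2.43 Å (0.20).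

The next thing to ask is where each new bond reaches the middle of its change. In the calculation C9-C8 is half changed at 45% of the stretch of the path in which the bonds change, and N6-C1 is half changed at 50% of that stretch.

What remains is to see the two contacts and the energy at a point closer to the product end: at 76% of the stretch of the path in which the bonds change the electronic energy at B3LYP-D3(BJ)/def2-SVP in the gas phase is 42.8 kcal/mol below the complex of the two partners, with C9-C8 at 1.75 Å (bond order 0.89), N6-C1 at 1.87 Å (0.78).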